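What sits at the reacting atoms in `O=[C:9]1[CH2:4][C@H:5](c2ccco2)[CH2:2]1>>O=[C:9]=[CH2:4].c1coc([CH:5]=[CH2:2])c1`? On the left stands a four-membered ring with one carbonyl carbon, C9. Its two ring neighbours, C4 and C2, are methylene carbons that carry only hydrogens. C5 lies between C4 and C2; it bears one hydrogen and a furan ring, attached through the furan carbon next to the ring oxygen, and it carries a stereo mark only because the labels tell C4 from C2.

The step drawn here, read from left to right, is a [2+2] cycloreversion of a cyclobutanone to a ketene and an alkene.

Which bonds of the ring break? C4-C5 breaks and C2-C9 breaks. These two bonds share no atom.

Which atoms end up together? C9 and C4 end up in one product, C5 and C2 in the other.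

What do the two products look like at those atoms? C4-C9 rises to a double bond. In the ketene `[CH2:4]=[C:9]=O`, C9 stands between the oxygen and C4, doubly bonded to each. C5-C2 rises to a double bond. The alkene `[CH2:2]=[CH:5]c1ccco1` has C2 as its methylene end and C5 as the carbon joined to the furan ring.

The geometries are those optimised in the gas phase, and a solvent model enters by single-point energies on them; as its zero a barrier has the reactant at its lowest located minimum; barriers are told in electronic energy, at B3LYP-D3(BJ)/def2-SVP. This step's barrier stands at 35.3 kcal/mol in a conductor-like polarizable continuum model of acetonitrile and at 36.4 kcal/mol in the SMD (solvation model based on density) continuum model of acetonitrile, and the shift is +1.1 kcal/mol. Taking the 53 counted steps of the class together, the median shift of the barrier is +1.1 kcal/mol; eight of ten lie between +0.8 kcal/mol and +1.4 kcal/mol; this step belongs to those counted and lies within that span. If a further step of this class is in question, the barrier in the SMD model of acetonitrile is estimated as the one in the conductor-like model of acetonitrile plus 1.1 kcal/mol, in most cases within 0.3 kcal/mol, the span's greatest distance from the median; the margin tells how well the one model's barrier can stand in for the other's, nothing on either model's accuracy. For the step at hand, 35.3 kcal/mol plus 1.1 kcal/mol gives 36.4 kcal/mol, the very value computed in the SMD model of acetonitrile, to the tenth; with nothing added the gap would be 1.1 kcal/mol.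

How often such an estimate holds was counted on some computed cases of the class; for further cases it may hold less often.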